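Question: which bonds have to be made and broken to turn the open chain into the ring in `CO[C:6](=[O:7])[N-:4][N+:8]#[C:5]C1OCCO1>>CO[c:6]1[o:7][c:5](C2OCCO2)[n:8][n:4]1`? C5-O7 has to be made, and this is the one new bond between atoms that were apart. The step drawn here, read from left to right, is a ring closure of an N-acyl nitrile imine to a 1,3,4-oxadiazole. The ring closes through the carbonyl oxygen of the alkoxycarbonyl group on nitrogen, not through that group's alkoxy oxygen. The reactant `CO[C:6](=[O:7])[N-:4][N+:8]#[C:5]C1OCCO1` is an open chain with two formal charges, minus on N4 and plus on N8, and it is neutral overall. N8 is joined to N4 on one side and by a triple bond to C5 on the other. C5 carries a dioxolane ring, attached through the ring carbon that stands between the two ring oxygens. C6 carries the methoxy group, is double-bonded to O7 and single-bonded to N4. The product `CO[c:6]1[n:4][n:8][c:5](C2OCCO2)[o:7]1` is a five-membered ring of two nitrogens, two carbons and one oxygen. No bond between two atoms is gone on the product side. C6-O7 drops to a single bond, N4-C6 rises to a double bond, and the triple bond C5-N8 becomes a double bond. O7 now stands between C5 and C6 and carries no further group, and the formal charges of N4 and N8 are gone. All energies are electronic energies in the gas phase; reaction energies are differences between the reactant and the product, each at its lowest located minimum; one set of geometries, optimised at B3LYP-D3(BJ)/def2-SVP, serves both levels. For this step the calculation gives a reaction energy of -28.4 kcal/mol at M06-2X/def2-TZVP and of -31.2 kcal/mol at ωB97M-V/def2-TZVP; the shift is -2.8 kcal/mol. For this class (134 counted steps), the median shift is -3.3 kcal/mol, with eight of ten between -3.6 kcal/mol and -3.1 kcal/mol; this step is among those counted and lies over that span. On a further step of the class, take 3.3 kcal/mol off the value at M06-2X/def2-TZVP, and the result estimates that step's reaction energy at ωB97M-V/def2-TZVP, usually to within 0.3 kcal/mol, as far as that span reaches from the median; the margin tells how well the one level can stand in for the other in this class, not how accurate either is. On this step: -28.4 kcal/mol less 3.3 kcal/mol gives -31.7 kcal/mol, where ωB97M-V/def2-TZVP gives -31.2 kcal/mol, a gap of 0.5 kcal/mol, outside the margin.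

How often such an estimate holds was counted on some computed cases of the class; for further cases it may hold less often.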